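Which bonds have to be made and broken in `Brc1ccc([C:3](=[O:1])[N-:9][N+:8]#[C:2]c2ccccc2)cc1>>Brc1ccc(-[c:3]2[o:1][c:2](-c3ccccc3)[n:8][n:9]2)cc1`? Look at the atoms one by one. The drawing marks one bond that forms, C2-O1, and none that breaks. C2 is the carbon that carries the phenyl ring, and a triple bond joins it to N8. O1 is the carbonyl oxygen on C3, the carbon that carries the bromophenyl ring. The chain from C3 runs through N9 and N8 to C2, with the negative charge on N9 and the positive charge on N8. What else changes in the drawing? C3-O1 drops to a single bond, C2-N8 drops to a double bond, and N9-C3 rises to a double bond. The product carries a five-membered ring and no formal charges. The step drawn here, read from left to right, is a ring closure of an N-acyl nitrile imine to a 1,3,4-oxadiazole.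

Two questions stand open, then. How high is the saddle point between these structures? And how does that number depend on the way you count it? What follows is electronic energy at ωB97M-V/def2-TZVP on geometries from B3LYP-D3(BJ)/def2-SVP in the gas phase wherever nothing else is named, with each barrier counted from the reactant at its lowest located minimum. The calculation finds a barrier in electronic energy above the reactant at its lowest located minimum at ωB97M-V/def2-TZVP//B3LYP-D3(BJ)/def2-SVP in the gas phase that comes to 5.3 kcal/mol.

Now, where does your count start? This is one molecule closing on itself. A second starting point is open to you, and on that count the saddle point shows a barrier in electronic energy above the minimum at the reactant end of the path at ωB97M-V/def2-TZVP//B3LYP-D3(BJ)/def2-SVP in the gas phase that comes to 5.3 kcal/mol.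

Next, keep the geometries and change the level of theory. What does each level give? The barrier in electronic energy above the reactant at its lowest located minimum in the gas phase, always with the saddle point and the minima on both sides as optimised at B3LYP-D3(BJ)/def2-SVP, comes to 6.6 kcal/mol at B3LYP-D3(BJ)/def2-SVP, 5.9 kcal/mol at B3LYP/6-31G(d), 6.5 kcal/mol at B3LYP-D3(BJ)/def2-TZVP, 6.6 kcal/mol at PBE0-D3(BJ)/def2-TZVP and 5.3 kcal/mol at ωB97M-V/def2-TZVP.

How far does each of these stand from the level of the geometry itself? Take them one at a time. First, going from B3LYP-D3(BJ)/def2-SVP to B3LYP/6-31G(d)//B3LYP-D3(BJ)/def2-SVP, in electronic energy in the gas phase, moves the barrier, counted from the reactant at its lowest located minimum, by 0.7 kcal/mol, which counts as about the same. Next, going from B3LYP-D3(BJ)/def2-SVP to B3LYP-D3(BJ)/def2-TZVP//B3LYP-D3(BJ)/def2-SVP, in electronic energy in the gas phase, moves the barrier, counted from the reactant at its lowest located minimum, by 0.1 kcal/mol, which counts as about the same. Last, going from B3LYP-D3(BJ)/def2-SVP to PBE0-D3(BJ)/def2-TZVP//B3LYP-D3(BJ)/def2-SVP, in electronic energy in the gas phase, moves the barrier, counted from the reactant at its lowest located minimum, by 0.0 kcal/mol, which counts as about the same.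

And where does the step lead? It leads to the oxadiazole `Brc1ccc(-c2nnc(-c3ccccc3)o2)cc1`, the end of the path. The step has a -31.5 kcal/mol reaction energy in electronic energy between the minima at the two ends of the path at B3LYP-D3(BJ)/def2-SVP in the gas phase. The ring closure shows a -40.0 kcal/mol reaction energy in electronic energy between the minima at the two ends of the path at ωB97M-V/def2-TZVP//B3LYP-D3(BJ)/def2-SVP in the gas phase.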